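How far along its path does the saddle point of this step lie, and where does that stand among steps of its kind: `CN(C)C(=O)[C:2]1=[CH:1][CH:3]=[CH:7][C@@H:4]1[SiH3:9]>>CN(C)C(=O)[C:2]1=[CH:4][C@@H:7]([SiH3:9])[CH:3]=[CH:1]1`?

Start with the bonds that have to be made and broken: Si9-C7 forms and Si9-C4 breaks. The step drawn here, read from left to right, is a [1,5]-sigmatropic shift of a silyl group around a cyclopentadiene ring.

Now take the two molecules one at a time, reading each off its drawing. The reactant is `CN(C)C(=O)[C:2]1=[CH:1][CH:3]=[CH:7][C@@H:4]1[SiH3:9]`. Its ring has five carbons, and a walk round it runs C2, C1, C3, C7, C4 and back to C2. In this ring, C1-C2 and C7-C3 are double bonds, while C4-C2 and C3-C1 are single bonds. C4 is the saturated ring carbon, and it carries the silyl group and one hydrogen. Its neighbour C2 carries the dimethylamide group, bonded through the carbonyl carbon, and has no hydrogen. The amide nitrogen bears two methyl groups. C1, C3 and C7 carry one hydrogen each. The silyl group therefore starts on the carbon right next to the one bearing the amide.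

The product is `CN(C)C(=O)[C:2]1=[CH:4][C@@H:7]([SiH3:9])[CH:3]=[CH:1]1`, an isomer of the reactant with the same five ring carbons. A walk round this ring runs C2, C4, C7, C3, C1 and back to C2. Si9 now stands on C7, which has become the saturated ring carbon and keeps its one hydrogen. C4 keeps its one hydrogen as well, and C2 still bears the dimethylamide group. C4 now stands between C7 and C2.

The silyl group passes from C4 to its ring neighbour C7, and the double bonds of the ring shift in the same step. C4-C2 rises to a double bond, and C3-C1 rises to a double bond. C7-C3 drops to a single bond, and C1-C2 drops to a single bond. The three hydrogens on Si9 stay on silicon throughout, and no atom of the dimethylamide group appears among the bonds that change.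

How far have Si9-C7 and Si9-C4 come at the saddle point, and how does that go with the reaction energy?

Counted from the minimum at the reactant end of the path, the energies are electronic, at B3LYP-D3(BJ)/def2-SVP in the gas phase; how far a bond has come is measured by the share made of its change in Wiberg bond order from end to end of the path. The step has a barrier of 15.3 kcal/mol and a reaction energy of +4.0 kcal/mol. The saddle point in numbers: Si9-C7 2.15 Å (bond order 0.44) and Si9-C4 2.17 Å (bond order 0.39). The 152 steps of its class, computed alike, have a median of 51% for how far the two forming and breaking bonds have come at the saddle point, and eight of ten lie between 49% and 54%; here it is 53% on the mean: this step lies at the upper edge of that span, within a point of its end. Of these steps the half with a reaction energy of +1.4 kcal/mol or under has its saddle points at a median of 50%, the other half at 52%: in this class the bonds have come less far at the saddle points of the steps with the lower reaction energies; this step is of the half with the higher reaction energies. Three classes computed alike, in the order of their median reaction energies, each with that median and with the median of how far the bonds have come at its saddle points: 258 steps of the kind a 1,3-dipolar cycloaddition of an azomethine ylide to an alkene: -43.0 kcal/mol, 27%; 251 steps of the kind a [2+2] cycloaddition of two ketenes to a 4-alkylidene beta-lactone (the diketene type): -30.8 kcal/mol, 33%; this step's own class, 152 steps: +1.4 kcal/mol, 51%. Eight of ten or more of the steps of this step's class keep within 3 points of its median; allow for as much on a next step of the class; less far the lower that next step's reaction energy.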